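`O=[C:7]([CH:8]=[N+:9]=[N-:4])[CH2:6]Cc1cccc(C(F)(F)F)c1`

C7 carries the ketone oxygen and stands between two carbons. C8 carries one hydrogen and the diazo group, whose nitrogens are N9 and N4. C6 is a methylene carbon, and one further methylene joins it to a benzene ring that bears a trifluoromethyl group.

The step as drawn is `O=[C:7]([CH:8]=[N+:9]=[N-:4])[CH2:6]Cc1cccc(C(F)(F)F)c1>>[N:4]#[N:9].O=[C:7]=[CH:8][CH2:6]Cc1cccc(C(F)(F)F)c1`. The step drawn here, read from left to right, is a Wolff rearrangement. C6-C8 forms, C6-C7 breaks and C8-N9 breaks, while C7-C8 rises to a double bond. N9 and N4 leave as dinitrogen, and C7 keeps its oxygen and becomes the central carbon of a ketene.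

What should such a shift cost? The forecaster pictured one concerted event with no free carbene. The forecaster expected a primary alkyl chain to migrate reasonably well but less well than hydrogen or an aryl group. The forecaster thought the remote aryl ring and its trifluoromethyl group would act as spectators. The forecaster argued that delocalisation of the diazo group into the carbonyl should raise the barrier, because that stabilisation would have to be surrendered as nitrogen left.

What should the step release? The forecaster expected it to run downhill, with the weak carbon-nitrogen bond and the diazo pi system traded for the nitrogen triple bond, a new carbon-carbon sigma bond and the cumulated ketene unit.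

How high is the climb? Energies are given in electronic energy at ωB97M-V/def2-TZVP//B3LYP-D3(BJ)/def2-SVP in the gas phase, unless something else is named, and a barrier is counted from the reactant at its lowest located minimum. The calculation finds a barrier in electronic energy above the reactant at its lowest located minimum at ωB97M-V/def2-TZVP//B3LYP-D3(BJ)/def2-SVP in the gas phase that comes to 37.0 kcal/mol. The blind forecast of 29.0 kcal/mol for the barrier in electronic energy above the reactant at its lowest located minimum at ωB97M-V/def2-TZVP//B3LYP-D3(BJ)/def2-SVP in the gas phase was 8.0 kcal/mol too low.

From where else can the climb be counted? The minimum at the reactant end of the path is a starting point of its own, and from there the saddle point stands at a barrier in electronic energy above the minimum at the reactant end of the path at ωB97M-V/def2-TZVP//B3LYP-D3(BJ)/def2-SVP in the gas phase that comes to 37.0 kcal/mol.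

What do other levels make of the same saddle point? The barrier in electronic energy above the reactant at its lowest located minimum in the gas phase, always with the saddle point and the minima on both sides as optimised at B3LYP-D3(BJ)/def2-SVP, comes to 47.2 kcal/mol at B3LYP-D3(BJ)/def2-SVP, 52.5 kcal/mol at PBE0-D3(BJ)/def2-SVP, 48.2 kcal/mol at ωB97X-D/def2-SVP, 42.0 kcal/mol at ωB97X-D/def2-TZVP and 37.0 kcal/mol at ωB97M-V/def2-TZVP. Each of these can be held against the level of the geometry. Set against B3LYP-D3(BJ)/def2-SVP, PBE0-D3(BJ)/def2-SVP//B3LYP-D3(BJ)/def2-SVP raises the barrier, counted from the reactant at its lowest located minimum, by 5.3 kcal/mol, both in electronic energy in the gas phase. Next, set against B3LYP-D3(BJ)/def2-SVP, ωB97X-D/def2-SVP//B3LYP-D3(BJ)/def2-SVP moves the barrier, counted from the reactant at its lowest located minimum, by 1.0 kcal/mol, which counts as about the same, both in electronic energy in the gas phase. Then, set against B3LYP-D3(BJ)/def2-SVP, ωB97X-D/def2-TZVP//B3LYP-D3(BJ)/def2-SVP lowers the barrier, counted from the reactant at its lowest located minimum, by 5.2 kcal/mol, both in electronic energy in the gas phase.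

Where does the step lead? The path closes with a reaction energy in electronic energy between the minima at the two ends of the path at ωB97M-V/def2-TZVP//B3LYP-D3(BJ)/def2-SVP in the gas phase that comes to -33.2 kcal/mol. The same minima show a reaction energy in electronic energy between the minima at the two ends of the path at B3LYP-D3(BJ)/def2-SVP in the gas phase that comes to -23.3 kcal/mol. The two sides show a reaction energy in electronic energy between the separate, relaxed molecules of the two sides at ωB97M-V/def2-TZVP//B3LYP-D3(BJ)/def2-SVP in the gas phase that comes to -31.7 kcal/mol. The blind forecast of -33.0 kcal/mol for the reaction energy in electronic energy between the separate, relaxed molecules of the two sides at ωB97M-V/def2-TZVP//B3LYP-D3(BJ)/def2-SVP in the gas phase was 1.3 kcal/mol too low, which counts as a hit.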